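`CN(C)C(=O)[CH:5]=[N+:6]=[N-:4].C1CC1[C:3]#[CH:9]`

Two bonds have to be made, C5-C3 and N4-C9, in `CN(C)C(=O)[CH:5]=[N+:6]=[N-:4].C1CC1[C:3]#[CH:9]>>CN(C)C(=O)[C@H:5]1[N:6]=[N:4][CH:9]=[C:3]1C1CC1`. C5-N6 drops to a single bond, and C3-C9 drops to a double bond. C5 keeps its dimethylamide group and C3 its cyclopropyl group. The product has a ring of five atoms, C5, N6, N4, C9 and C3, closed by the two new bonds. As drawn, from left to right, this step is a 1,3-dipolar cycloaddition of a diazo compound to an alkyne.

What has to be known before a barrier for this step means anything? How high does the saddle point stand, and from where is that height taken? Does the height stay put when the starting point changes, or when the energy is evaluated another way?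

For the energies that answer these questions, the level is ωB97M-V/def2-TZVP//B3LYP-D3(BJ)/def2-SVP in the gas phase, the energies are given in electronic energy and a barrier is counted from the separated molecules, unless something else is named. On those terms the saddle point has a barrier of 20.5 kcal/mol in electronic energy above the separated molecules at ωB97M-V/def2-TZVP//B3LYP-D3(BJ)/def2-SVP in the gas phase.

Now the starting point. The two molecules also form a complex, and that minimum is a zero of its own. Counted from it, the same saddle point has a barrier of 23.3 kcal/mol in electronic energy above the complex of the two partners at ωB97M-V/def2-TZVP//B3LYP-D3(BJ)/def2-SVP in the gas phase.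

How far apart do the two zeros lie on the geometry's own terms? Counted from the complex of the two partners the barrier in electronic energy at B3LYP-D3(BJ)/def2-SVP in the gas phase is 5.1 kcal/mol higher than counted from the separated molecules. The depth of the complex is no sharp number here: in a double-zeta basis close partners borrow each other's basis functions, and that lowers both the complex and the transition state by a few kcal/mol against the separated molecules.

Next question: the geometries stay as they are, and only the energy evaluation changes, so what becomes of the number? The barrier in electronic energy above the separated molecules in the gas phase, always with the saddle point and the minima on both sides as optimised at B3LYP-D3(BJ)/def2-SVP, comes to 15.5 kcal/mol at B3LYP-D3(BJ)/def2-SVP, 23.1 kcal/mol at B3LYP/6-31G(d), 17.7 kcal/mol at M06-2X/6-31G(d), 20.6 kcal/mol at ωB97X-D/6-311+G(d,p) and 20.5 kcal/mol at ωB97M-V/def2-TZVP.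

Each shift needs its own reference, and here that reference is the level of the geometries. From B3LYP-D3(BJ)/def2-SVP to B3LYP/6-31G(d)//B3LYP-D3(BJ)/def2-SVP the barrier, counted from the separated molecules, rises by 7.6 kcal/mol; both barriers are in electronic energy in the gas phase. Next, from B3LYP-D3(BJ)/def2-SVP to M06-2X/6-31G(d)//B3LYP-D3(BJ)/def2-SVP the barrier, counted from the separated molecules, rises by 2.2 kcal/mol; both barriers are in electronic energy in the gas phase. Then, from B3LYP-D3(BJ)/def2-SVP to ωB97X-D/6-311+G(d,p)//B3LYP-D3(BJ)/def2-SVP the barrier, counted from the separated molecules, rises by 5.1 kcal/mol; both barriers are in electronic energy in the gas phase.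

What remains is the surroundings of the molecules, and the calculation tries two solvents with two continuum models each. For the first solvent, going from the gas phase to a conductor-like polarizable continuum model of toluene at B3LYP-D3(BJ)/def2-SVP, in electronic energy, raises the barrier, counted from the separated molecules, by 1.7 kcal/mol, while going from the gas phase to the SMD (solvation model based on density) continuum model of toluene at B3LYP-D3(BJ)/def2-SVP, in electronic energy, raises the barrier, counted from the separated molecules, by 1.5 kcal/mol. For the second solvent, going from the gas phase to a conductor-like polarizable continuum model of acetonitrile at B3LYP-D3(BJ)/def2-SVP, in electronic energy, raises the barrier, counted from the separated molecules, by 3.2 kcal/mol, while going from the gas phase to the SMD (solvation model based on density) continuum model of acetonitrile at B3LYP-D3(BJ)/def2-SVP, in electronic energy, raises the barrier, counted from the separated molecules, by 2.8 kcal/mol.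

And where does the step lead, once the ring is closed?

The step has a reaction energy of -44.2 kcal/mol in electronic energy between the minima at the two ends of the path at B3LYP-D3(BJ)/def2-SVP in the gas phase.

It also has a reaction energy of -47.4 kcal/mol in electronic energy between the minima at the two ends of the path at ωB97M-V/def2-TZVP//B3LYP-D3(BJ)/def2-SVP in the gas phase.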